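`C[Si](C)(C)[C:1]1=[CH:6][CH2:5][C:2](=O)[O:4][C@@H:9]1C`

Exam question: the bonds C5-C2 and C9-O4 have to be broken in `C[Si](C)(C)[C:1]1=[CH:6][CH2:5][C:2](=O)[O:4][C@@H:9]1C>>C[Si](C)(C)/[C:1](=[CH:9]\C)[CH:6]=[CH2:5].O=[C:2]=[O:4]`; which further bonds change, and what is the barrier of this step?

As drawn, from left to right, this step is a retro-hetero-Diels-Alder loss of carbon dioxide from a 3,6-dihydro-2-pyranone to a diene.

The reactant, `C[Si](C)(C)[C:1]1=[CH:6][CH2:5][C:2](=O)[O:4][C@@H:9]1C`, holds one six-membered ring, closed by C1, C6, C5, C2, O4 and C9. It is a cyclic ester: C2 is the carbonyl carbon, with its exocyclic oxygen, and O4 is the ring oxygen that links C2 to C9. C5 is a ring methylene between C2 and C6. C6 bears one hydrogen and is joined to C1 by the one carbon-carbon double bond of the ring. C1 bears the trimethylsilyl group, and that group stays on C1 throughout. C9 is the stereocentre of the ring: it bears one hydrogen and a methyl group and is bonded to O4 and C1.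

Two single bonds of the ring break, C5-C2 and C9-O4, and these are the two bonds that hold the carbonyl carbon and its oxygens to the carbon chain. The remaining changes are changes of order along bonds already present. C5-C6 rises to a double bond, C1-C9 rises to a double bond, C6-C1 drops to a single bond, and O4-C2 rises to a double bond. The ring opens into two molecules: C2 with both its oxygens is carbon dioxide, `O=C=O`, and C5, C6, C1 and C9 form the open chain of the diene `[CH2:5]=[CH:6]/[C:1](=[CH:9]/C)[Si](C)(C)C`. In the diene C5 is a terminal methylene, C1 keeps the silyl group between the two double bonds, and the stereocentre at C9 is gone.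

The geometries come from B3LYP-D3(BJ)/def2-SVP; the barriers, electronic energies in the gas phase, count from the reactant at its lowest located minimum.

Between B3LYP/def2-SVP and B3LYP-D3(BJ)/def2-SVP this step's barrier moves by -0.6 kcal/mol: from 37.3 kcal/mol to 36.7 kcal/mol.

That move has a median of -1.0 kcal/mol in its class (476 steps computed alike) and runs from -1.7 kcal/mol to -0.1 kcal/mol in eight of ten: this step lies inside that span.

The barrier at B3LYP/def2-SVP with the class's median added came within 0.9 kcal/mol of the barrier at B3LYP-D3(BJ)/def2-SVP in eight of ten or more of these steps: allow for as much on a next step of the class.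

Tried on this step: 36.3 kcal/mol expected, 36.7 kcal/mol found at B3LYP-D3(BJ)/def2-SVP: off by 0.4 kcal/mol, inside the allowance.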